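Trust nothing that has not been looked at, and begin with the drawing. The step as drawn is `C1CC[CH:9]=[N+:1]([O-:7])C1.FC(F)(F)OC[C:2]#[CH:6]>>FC(F)(F)OC[C:2]1=[CH:6][C@H:9]2CCCC[N:1]2[O:7]1`. The molecule on the left is a six-membered ring with one nitrogen in it, and the rest of that ring is one methine carbon and four methylene groups. N1 carries the formal positive charge. It bears O7, which has the formal negative charge, and it is double-bonded to C9, which carries one hydrogen. The molecule on the right is a terminal alkyne: C6 carries its hydrogen, and C2 carries a methylene group whose oxygen bears the trifluoromethyl group. The step drawn here, read from left to right, is a 1,3-dipolar cycloaddition of a nitrone to an alkyne.

Now the bonds, checked one at a time. Two bonds form, C9-C6 and O7-C2, and neither exists on the left. C9-N1 is double on the left and single on the right. C6-C2 is triple on the left and double on the right. A new ring closes through O7, N1, C9, C6 and C2, and it shares C9-N1 with the old ring. On the right, C9 is a stereocentre that still keeps its hydrogen, and C6 keeps its own.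

A drawing is silent on energy and distance, and a sceptic fixes the terms before accepting any number. Here the level is B3LYP-D3(BJ)/def2-SVP in the gas phase, energies are told in electronic energy and a barrier is measured from the complex of the two partners, save where something else is named. Charges are IAO charges and bond orders are Wiberg bond orders in the IAO basis.

Where, then, does the transition state lie? 41% of the stretch of the path in which the bonds change lies before the transition state. And at that place, how far apart do C9 and C6 stand, and O7 and C2? At 41% of the stretch of the path in which the bonds change, the electronic energy at B3LYP-D3(BJ)/def2-SVP in the gas phase is 10.3 kcal/mol above the complex of the two partners, with C9-C6 at 2.16 Å (bond order 0.35), O7-C2 at 2.16 Å (0.28). How much of their change have the two forming bonds made at that saddle point? At the transition state the two forming bonds stand, on average, at 30% of their change in bond order; under 40% counts as early and over 60% as late, so it is early; the per cent of the stretch measures something else, the place on the way.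

How tall is the climb, taken on its own? The calculation gives a barrier that comes to 10.3 kcal/mol in electronic energy above the complex of the two partners at B3LYP-D3(BJ)/def2-SVP in the gas phase. Beside it stands a barrier that comes to 13.4 kcal/mol in electronic energy above the complex of the two partners at ωB97M-V/def2-TZVP//B3LYP-D3(BJ)/def2-SVP in the gas phase. Along the path the bonds change in one stage.

On the other side of the saddle point, at what distances do we find C9 and C6, and O7 and C2? At 74% of the stretch of the path in which the bonds change, the electronic energy at B3LYP-D3(BJ)/def2-SVP in the gas phase is 5.9 kcal/mol below the complex of the two partners, with C9-C6 at 1.75 Å (bond order 0.81), O7-C2 at 1.81 Å (0.68). Mind that the point at 74% of that stretch is not the path's end: its energy stands 35.9 kcal/mol above the minimum at the product end of the path. The step as a whole carries a reaction energy that comes to -41.8 kcal/mol in electronic energy between the minima at the two ends of the path at B3LYP-D3(BJ)/def2-SVP in the gas phase.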